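`CC(C)[S@@:7](=[O:4])[S:6][CH2:2]C1CCCC1`

Start with a ring of five atoms, H2, C2, S6, S7 and O4, and find them in the reaction in front of you: `CC(C)[S@@:7](=[O:4])[S:6][CH2:2]C1CCCC1>>CC(C)[S:7][OH:4].C1CCC([CH:2]=[S:6])C1`. As drawn, from left to right, this step is a syn elimination of a thiosulfinate over five centres, giving a thiocarbonyl compound and a sulfenic acid. Now read the left side with me. You have `CC(C)[S@@:7](=[O:4])[S:6][CH2:2]C1CCCC1`, and the ring atoms lie along it as a chain. S7 carries the isopropyl group, a double bond to O4 and a single bond to S6. S6 is joined to C2, and C2 carries H2 and the cyclopentyl ring. The chain runs from O4 through S7, S6 and C2 to H2, so a ring closes when H2 meets O4. Now compare the two sides of the arrow. H2-O4 forms. H2-C2 breaks, and S6-S7 breaks as well. C2-S6 rises to a double bond, and S7-O4 drops to a single bond. On the right you find two molecules: `CC(C)[S:7][OH:4]`, with the former H2 now on O4, and `[S:6]=[CH:2]C1CCCC1`, with the double bond between C2 and S6. Keep these bonds in view as you walk along the path with me.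

Charges are IAO charges and bond orders are Wiberg bond orders in the IAO basis. Here the level is B3LYP-D3(BJ)/def2-SVP in the gas phase, energies are told in electronic energy and a barrier is measured from the minimum at the reactant end of the path, save where something else is named. Take the computed path and look at the bonds around H2, and at S6-S7: at 3% of the stretch of the path in which the bonds change, the electronic energy at B3LYP-D3(BJ)/def2-SVP in the gas phase is 3.9 kcal/mol above the minimum at the reactant end of the path, with H2-O4 at 1.86 Å (bond order 0.07), H2-C2 at 1.11 Å (0.87), S6-S7 at 2.37 Å (0.68).

Where does the transition state lie on this stretch? The transition state is reached at 43% of the stretch of the path in which the bonds change. How high is it? The climb to it comes out in the calculation as a barrier of 16.7 kcal/mol above the minimum at the reactant end of the path, in electronic energy at B3LYP-D3(BJ)/def2-SVP in the gas phase. Beside that figure stands a barrier of 27.1 kcal/mol above the minimum at the reactant end of the path, in electronic energy at ωB97M-V/def2-TZVP//B3LYP-D3(BJ)/def2-SVP in the gas phase. How far have the three forming and breaking bonds come there? Early or late is judged here by the bond orders: on average the three forming and breaking bonds have come 54% of their way at the transition state (early under 40%, late over 60%), which makes it central; the place on the way, in per cent of the stretch, is a second measure.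

Do H2-C2 and H2-O4 change together or one after the other? Along the path H2-C2 and H2-O4 change together. Which of the two has come further at the transition state? H2-C2 and H2-O4 are about equally far along at the transition state. Along the path the bonds change in one stage.

Turn to H2 once more, with O4, C2 and S6-S7 beside it: at 50% of the stretch of the path in which the bonds change, the electronic energy at B3LYP-D3(BJ)/def2-SVP in the gas phase is 15.1 kcal/mol above the minimum at the reactant end of the path, with H2-O4 at 1.06 Å (bond order 0.64), H2-C2 at 1.57 Å (0.22), S6-S7 at 2.60 Å (0.31). The path goes on beyond the point at 50% of that stretch: the energy there is still 7.0 kcal/mol above the minimum at the product end of the path. The computed step carries an 8.1 kcal/mol reaction energy between the minima at the two ends of the path, in electronic energy at B3LYP-D3(BJ)/def2-SVP in the gas phase. The def2-SVP basis is too small for the bonds of oxidised sulfur. This step's reaction energy is better taken from ωB97M-V/def2-TZVP, which on the same geometries gives +15.9 kcal/mol.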